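The bonds to be made and broken stand in `C/[N:6]=[CH:9]/[O:3][C:5](=O)c1cccc(Cl)c1>>C[N:6]([CH:9]=[O:3])[C:5](=O)c1cccc(Cl)c1`: N6-C5 forms and O3-C5 breaks. The step drawn here, read from left to right, is a Mumm rearrangement.

On the left is a single open-chain molecule built around a carbon-nitrogen double bond, N6 to C9. N6 carries a methyl group and has no carbonyl group attached. C9 bears one hydrogen and is singly bonded to O3. O3 is a bridging oxygen between C9 and C5, and C5 is the carbonyl carbon of a benzoyl group, its ring carrying a chlorine meta to the carbonyl. On the right is again a single molecule with the same atoms, an imide: N6 is the central nitrogen, with two carbonyl groups attached. The benzoyl group has changed its seat from O3 to N6, the other end of the three-atom unit O3, C9, N6. C9-O3 rises to a double bond, and O3 ends as a terminal carbonyl oxygen. C9-N6 drops to a single bond. C9 and its hydrogen are now a formyl group on N6. C5 stays a carbonyl carbon, and its single bond to a heteroatom is now the new amide bond to N6. Neither side carries a formal charge.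

Geometries, harmonic frequencies and energies are all computed at B3LYP-D3(BJ)/def2-SVP in the gas phase; throughout this class one molecule becomes another; both reaction energies are differences between the reactant and the product, each at its lowest located minimum, product side less reactant side; each species counts as an ideal gas at 1 atm, 298.15 K. This step has an electronic reaction energy of -19.3 kcal/mol; in free energy it stands at -18.0 kcal/mol: a correction of +1.3 kcal/mol. By itself the entropy term is +0.6 kcal/mol: no molecule is gained or lost, so little free motion is traded for vibration or back; the rest of the correction, +0.7 kcal/mol, is zero-point energy and thermal enthalpy. Across all classes, over 14,077 computed steps in which one molecule becomes another (none larger than 26 non-hydrogen atoms), around a median of 0.0 kcal/mol, four in five of the corrections lie from -1.7 kcal/mol to +2.8 kcal/mol; a step of an unknown class can go by its electronic reaction energy alone, give or take 2.8 kcal/mol. Set apart as this class, 147 counted steps show a median correction of +1.7 kcal/mol, with +1.0 kcal/mol to +2.3 kcal/mol for four in five; this step's own correction lies inside that range. The class's rule gives a further step's reaction energy in free energy as its electronic reaction energy plus 1.7 kcal/mol, give or take 0.7 kcal/mol (how far that range reaches from its median); what the margin covers is the correction's spread, not the error of a reaction energy. This step by the coarser rule: -19.3 kcal/mol unchanged, against -18.0 kcal/mol from the calculation, a gap of 1.3 kcal/mol, inside that rule's margin of 2.8 kcal/mol. Worked with the class's median, -19.3 kcal/mol plus 1.7 kcal/mol comes to -17.6 kcal/mol, 0.4 kcal/mol from the computed -18.0 kcal/mol, inside the class's margin of 0.7 kcal/mol; the nearer estimate is the class's.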